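Which groups sit on the reacting atoms of `C=C/[CH:2]=[N+:6](/C)[CH2-:5].C[C:9]#[C:3]c1ncco1>>C=C[C@H:2]1[N:6](C)[CH2:5][C:9](C)=[C:3]1c1ncco1`?

As drawn, from left to right, this step is a 1,3-dipolar cycloaddition of an azomethine ylide to an alkyne.

What does the ylide bring? Its reacting chain runs C2, N6, C5. C2 carries a vinyl group and one hydrogen and is double-bonded to N6. N6 carries a methyl group and the formal positive charge. C5 is a methylene end with the formal negative charge.

What does the alkyne bring? C3 and C9 are joined by the triple bond. C9 carries a methyl group. C3 carries an oxazole ring, attached through the ring carbon that lies between its oxygen and its nitrogen.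

Which bonds change? C2-C3 forms, joining the vinyl-bearing carbon to the oxazole-bearing carbon. C5-C9 forms, joining the methylene end to the methyl-bearing carbon. C2-N6 drops to a single bond, and C3-C9 is a double bond in the product.

What is new in the product? It holds a five-membered ring with N6, now neutral, as its one nitrogen. C2 is now a saturated stereocentre, C5 a ring methylene, and C3 and C9 are the two ends of the ring's double bond.

Counted from the complex of the two partners: electronic energies, gas phase, geometries from B3LYP-D3(BJ)/def2-SVP throughout.

At M06-2X/def2-TZVP this step's barrier is 7.7 kcal/mol, at ωB97M-V/def2-TZVP 7.5 kcal/mol: a move by -0.2 kcal/mol.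

The moves of 37 steps computed alike in its class have the median -0.3 kcal/mol; eight of ten moves range from -0.8 kcal/mol to -0.1 kcal/mol: this step lies inside that span.

A small median move, -0.3 kcal/mol: the allowance is what to mind; the ωB97M-V/def2-TZVP barrier of a next step computed alike is estimated from its M06-2X/def2-TZVP barrier by adding the class's median, and 0.5 kcal/mol is the allowance: the sum lay that near in eight of ten or more of the steps counted.

Before anything is added, this step's two barriers stand 0.2 kcal/mol apart; with the median added the sum reads 7.4 kcal/mol and misses by 0.1 kcal/mol: within the allowance.

This step is one of the 37 steps counted.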